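`[cH:3]1[cH:8][cH:11][n:4][n:5][cH:1]1.CC(=O)O[CH:7]=[CH2:9]`

Take the two bonds you have to make, C11-C9 and C1-C7, and find them in the reaction as drawn: `[cH:3]1[cH:8][cH:11][n:4][n:5][cH:1]1.CC(=O)O[CH:7]=[CH2:9]>>CC(=O)O[C@H:7]1[C@@H:1]2[CH:3]=[CH:8][C@@H:11]([N:4]=[N:5]2)[CH2:9]1`. As drawn, from left to right, this step is a Diels-Alder reaction of an azine with an alkene.

On the left you have two molecules. One is pyridazine, a six-membered ring of four carbons and two neighbouring nitrogens, N4 and N5. The other is vinyl acetate, whose double bond runs between C7 and C9. On the right you have one bicyclic molecule: its bridgeheads, C1 and C11, are joined by three bridges of two atoms each, namely C3 and C8, N4 and N5, C7 and C9.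

Which bonds are gone? No atom parts from a partner here; the bonds of the two reactants change their order instead. C9-C7 drops to a single bond. In the ring, C11-N4, N5-C1, C8-C11 and C3-C1 each drop to a single bond, while C3-C8 and N4-N5 rise to double bonds.

What sits at the reacting atoms? C1 carries one hydrogen and N5, and C11 carries one hydrogen and N4. C7 carries one hydrogen and the acetate oxygen, and C9 carries two hydrogens. In the product, the acetate group stands on C7, next to the bridgehead C1.

All energies are electronic energies in the gas phase; a reaction energy is the difference between the separate, relaxed molecules of the two sides; one set of geometries, optimised at B3LYP-D3(BJ)/def2-SVP, serves both levels. This step's reaction energy reads -9.0 kcal/mol at B3LYP-D3(BJ)/def2-SVP and -3.8 kcal/mol at B3LYP-D3(BJ)/def2-TZVP, a shift of +5.2 kcal/mol. Over 586 counted steps of this class, the median shift is +6.0 kcal/mol and eight of ten fall between +5.1 kcal/mol and +7.5 kcal/mol; this step is among those counted and lies inside that span. As to a further step of the class, its reaction energy at B3LYP-D3(BJ)/def2-SVP plus 6.0 kcal/mol stands for the one at B3LYP-D3(BJ)/def2-TZVP, usually to within 1.5 kcal/mol, that span's farthest reach from its median; such a margin covers the move from one level to the other and says nothing of the error left at the second. For this step the rule yields -9.0 kcal/mol plus 6.0 kcal/mol, that is -3.0 kcal/mol; at B3LYP-D3(BJ)/def2-TZVP the calculation gives -3.8 kcal/mol; 0.8 kcal/mol apart, inside the margin.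

How often such an estimate holds was counted on some computed cases of the class; for further cases it may hold less often.

This step's reaction energy is better taken from ωB97M-V/def2-TZVP, which on the same geometries gives -13.7 kcal/mol.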